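Which of the two orientations in which `[N-:6]=[N+:5]=[O:2]` can add across the double bond of `CC(=O)O[CH:3]=[C:4](C)C` has the lower barrier?

In the alkene, C3 carries one hydrogen and the ester oxygen, and C4 carries two methyl groups. In the three-atom partner, O2 and N6 are the two ends of a chain with N5 in the middle; N6 bears the formal negative charge and N5 the formal positive one. Both ends must bond to the alkene carbons, and O2, N5, N6, C3 and C4 then make a ring of five atoms.

The fork has two branches. On the methyl-bearing carbon at oxygen path, `[N-:6]=[N+:5]=[O:2].CC(=O)O[CH:3]=[C:4](C)C>>CC(=O)O[C@@H:3]1[N:6]=[N:5][O:2][C:4]1(C)C`, O2-C4 forms and N6-C3 forms. On the methyl-bearing carbon at nitrogen path, `[N-:6]=[N+:5]=[O:2].CC(=O)O[CH:3]=[C:4](C)C>>CC(=O)O[C@H:3]1[O:2][N:5]=[N:6][C:4]1(C)C`, O2-C3 forms and N6-C4 forms. In either branch C3-C4 drops to a single bond and O2-N5 drops to a single bond. The two branches part only in which ring neighbour each alkene carbon receives.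

From these structures the forecaster reasoned that the ester oxygen would push electron density into the double bond and that C4 would be the nucleophilic carbon. The forecaster judged that N6 would be the electrophilic end of the three-atom partner and that O2 would be the sluggish end. The forecaster thought that C3 would accept an incoming oxygen best, since a second oxygen there would give an acetal-like carbon. Matching the ends should then bring N6 to C4 and O2 to C3. The opposite pairing would be mismatched, with the poorly electrophilic O2 asked to engage the nucleophilic C4. The forecaster expected that the methyl-bearing carbon at nitrogen path would have the lower barrier.

Now the barriers. What follows is electronic energy at ωB97M-V/def2-TZVP on geometries from B3LYP-D3(BJ)/def2-SVP in the gas phase wherever nothing else is named, with each barrier counted from the separated molecules. The blind forecast that the methyl-bearing carbon at nitrogen path would have the lower barrier does not hold: the barrier in electronic energy above the separated molecules at ωB97M-V/def2-TZVP//B3LYP-D3(BJ)/def2-SVP in the gas phase on the methyl-bearing carbon at oxygen path, 30.0 kcal/mol, and that on the methyl-bearing carbon at nitrogen path, 29.3 kcal/mol, are about the same.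

Set side by side, the barrier in electronic energy above the separated molecules at ωB97M-V/def2-TZVP//B3LYP-D3(BJ)/def2-SVP in the gas phase of the methyl-bearing carbon at nitrogen path and that of the methyl-bearing carbon at oxygen path lie 0.7 kcal/mol apart, which counts as about the same. The methyl-bearing carbon at nitrogen path and the methyl-bearing carbon at oxygen path lie too close to name a winner.

What remains is how the two transition states are built. Each holds the reacting atoms in a ring of five atoms, with O2-C4 and N6-C3 forming on one path and O2-C3 and N6-C4 forming on the other. By bond order is meant the Wiberg bond order in the IAO basis, by charge the IAO charge, at B3LYP-D3(BJ)/def2-SVP. The transition state is early in both paths. The two paths are about the same in the mean share of their change in bond order that the two forming bonds have made, the charge on O2 and the charge on N6, all at the transition state.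

The balance between the two forming bonds does separate the paths: the synchronicity at the transition state of the methyl-bearing carbon at nitrogen path, 0.81, is smaller than that at the transition state of the methyl-bearing carbon at oxygen path, 0.87.

The alkene carbons come next. On the one side the charges are 0.09 e on C4 at the transition state of the methyl-bearing carbon at oxygen path and 0.04 e on C3, with C4 meeting O2 and C3 meeting N6. Their counterparts are 0.10 e on C3 at the transition state of the methyl-bearing carbon at nitrogen path and 0.03 e on C4, with C3 meeting O2 and C4 meeting N6.

Beyond the transition states lie two different rings. In `CC(=O)O[C@@H:3]1[N:6]=[N:5][O:2][C:4]1(C)C` the ester-bearing C3 is bonded to N6, and in `CC(=O)O[C@H:3]1[O:2][N:5]=[N:6][C:4]1(C)C` it is bonded to O2. For these two products, the reaction energy in electronic energy between the separate, relaxed molecules of the two sides at ωB97M-V/def2-TZVP//B3LYP-D3(BJ)/def2-SVP in the gas phase on the methyl-bearing carbon at nitrogen path, -17.6 kcal/mol, is lower than that on the methyl-bearing carbon at oxygen path, -14.2 kcal/mol.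

One further pair of barriers remains: the barrier in electronic energy above the separated molecules at B3LYP-D3(BJ)/def2-SVP in the gas phase on the methyl-bearing carbon at oxygen path, 24.8 kcal/mol, and that on the methyl-bearing carbon at nitrogen path, 24.0 kcal/mol, are about the same.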